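I start from the drawing: `N#CC[S:2](=O)CC#N.C[C:4](=[O:3])[O:9][OH:6]>>N#CC[S:2](=O)(CC#N)=[O:6].C[C:4]([OH:3])=[O:9]`. On the left, S2 carries one oxygen and two methylene groups, and each methylene group bears a cyano group. In the other molecule, O6 carries H6 and is bonded to O9. O9 is bonded to C4, and C4 bears a methyl group and the double-bonded O3. On the right, O6 stands on S2 and the former H6 stands on O3. So two bonds form, S2-O6 and H6-O3, and two break, O6-H6 and O6-O9. As drawn, C4-O3 drops to a single bond and O9-C4 rises to a double bond. The step drawn here, read from left to right, is an oxidation of a sulfoxide to a sulfone by a peracid. The barrier is computed for the neutral sulfoxide and the neutral peracid in the gas phase, so it gives no rate, and this step alone does not show how a sulfoxide compares with its sulfide.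

Now I fix the geometries. The saddle point and the minima on both sides were optimised at B3LYP-D3(BJ)/def2-SVP, and every other level is a single point on those geometries. Two questions are open. How high is the barrier at the geometry's own level? How far does that number differ from level to level? Unless something else is named, barriers are counted from the separated molecules and given in electronic energy, in the gas phase, at B3LYP-D3(BJ)/def2-SVP. The calculation gives a barrier that comes to 11.4 kcal/mol in electronic energy above the separated molecules at B3LYP-D3(BJ)/def2-SVP in the gas phase. Beside it stands a reaction energy of -48.7 kcal/mol in electronic energy between the separate, relaxed molecules of the two sides at B3LYP-D3(BJ)/def2-SVP in the gas phase.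

I take the hybrid family first and keep the basis set. The next level drops the dispersion suffix from the name, and that is the only change to its name. On those geometries I reach a barrier that comes to 17.4 kcal/mol in electronic energy above the separated molecules at B3LYP/def2-SVP//B3LYP-D3(BJ)/def2-SVP in the gas phase. With it comes a reaction energy of -47.7 kcal/mol in electronic energy between the separate, relaxed molecules of the two sides at B3LYP/def2-SVP//B3LYP-D3(BJ)/def2-SVP in the gas phase. From B3LYP-D3(BJ)/def2-SVP to B3LYP/def2-SVP//B3LYP-D3(BJ)/def2-SVP the barrier, counted from the separated molecules, rises by 6.0 kcal/mol; both barriers are in electronic energy in the gas phase.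

Now I keep that name and swap the basis set. What comes out? I get a barrier that comes to 17.1 kcal/mol in electronic energy above the separated molecules at B3LYP/6-31G(d)//B3LYP-D3(BJ)/def2-SVP in the gas phase. Next to it I write a reaction energy of -49.3 kcal/mol in electronic energy between the separate, relaxed molecules of the two sides at B3LYP/6-31G(d)//B3LYP-D3(BJ)/def2-SVP in the gas phase. From B3LYP-D3(BJ)/def2-SVP to B3LYP/6-31G(d)//B3LYP-D3(BJ)/def2-SVP the barrier, counted from the separated molecules, rises by 5.7 kcal/mol; both barriers are in electronic energy in the gas phase.

I go back to the name of the geometry's own level and change the basis set alone. On the same geometries I now get a barrier that comes to 12.7 kcal/mol in electronic energy above the separated molecules at B3LYP-D3(BJ)/def2-TZVP//B3LYP-D3(BJ)/def2-SVP in the gas phase. The two sides stand at a reaction energy of -63.9 kcal/mol in electronic energy between the separate, relaxed molecules of the two sides at B3LYP-D3(BJ)/def2-TZVP//B3LYP-D3(BJ)/def2-SVP in the gas phase. From B3LYP-D3(BJ)/def2-SVP to B3LYP-D3(BJ)/def2-TZVP//B3LYP-D3(BJ)/def2-SVP the barrier, counted from the separated molecules, rises by 1.3 kcal/mol; both barriers are in electronic energy in the gas phase.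

One family remains: a different functional, with two basis sets in turn. What does the first basis set give? On the same geometries I arrive at a barrier that comes to 23.2 kcal/mol in electronic energy above the separated molecules at ωB97X-D/6-311+G(d,p)//B3LYP-D3(BJ)/def2-SVP in the gas phase. Alongside comes a reaction energy of -53.4 kcal/mol in electronic energy between the separate, relaxed molecules of the two sides at ωB97X-D/6-311+G(d,p)//B3LYP-D3(BJ)/def2-SVP in the gas phase. From B3LYP-D3(BJ)/def2-SVP to ωB97X-D/6-311+G(d,p)//B3LYP-D3(BJ)/def2-SVP the barrier, counted from the separated molecules, rises by 11.8 kcal/mol; both barriers are in electronic energy in the gas phase.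

I finish with the second basis set. There I find a barrier that comes to 23.5 kcal/mol in electronic energy above the separated molecules at ωB97X-D/def2-TZVP//B3LYP-D3(BJ)/def2-SVP in the gas phase. The last pair is completed by a reaction energy of -67.7 kcal/mol in electronic energy between the separate, relaxed molecules of the two sides at ωB97X-D/def2-TZVP//B3LYP-D3(BJ)/def2-SVP in the gas phase. From B3LYP-D3(BJ)/def2-SVP to ωB97X-D/def2-TZVP//B3LYP-D3(BJ)/def2-SVP the barrier, counted from the separated molecules, rises by 12.1 kcal/mol; both barriers are in electronic energy in the gas phase.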